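`OC[C@@H:4]1[O:9][CH2:2]1`

A hydroxymethyl group and one hydrogen sit on C4 of the epoxide `OC[C@@H:4]1[O:9][CH2:2]1`, and two hydrogens, H2 among them, sit on C2; O9 links these two carbons and closes a three-membered ring. The step as drawn leads from this molecule to the open-chain isomer `OC[CH2:4][O+:9]=[CH-:2]`. The steps classed with this one are steps that start from one molecule, taken from two public data sets and computed anew; they share one pattern of bonds with it: a carbon-hydrogen bond forms, a carbon-carbon bond breaks, a carbon-hydrogen bond breaks and a carbon-oxygen single bond becomes a double bond. Of a structure only the changing bonds, and which of them have an atom in common, decide on membership; 10 non-hydrogen atoms is the largest member's size. Four named atoms take part here: C2, C4, O9 and H2. The hydrogen H2 changes its carbon: C2-H2 breaks and C4-H2 forms. C4-C2 breaks in the same step, and the three-membered ring opens at that bond. C2-O9 rises to a double bond. At the saddle point, three of the four named atoms form a ring and the other lies outside it. In the product, C4 is a methylene carbon bearing the former H2 and its original hydrogen, and it is attached to the hydroxymethyl group and to O9. O9 bears a formal positive charge, and C2 is now a terminal carbon with one hydrogen and a formal negative charge. In this class one molecule passes through the saddle point; level, geometries and harmonic frequencies: B3LYP-D3(BJ)/def2-SVP, gas phase; both barriers count from the minimum at the reactant end of the path. A barrier with zero-point energy is the electronic barrier plus the change in the energy that vibrations retain at absolute zero. For this step the calculation gives 81.3 kcal/mol in electronic energy and 77.7 kcal/mol with zero-point energy: its correction is -3.6 kcal/mol. In the 199 steps counted for this class the median correction is -4.3 kcal/mol, four in five from -5.3 kcal/mol to -3.2 kcal/mol; this step's correction lies inside that range. The rule to carry over: electronic barrier less 4.3 kcal/mol gives the barrier with zero-point energy, within 1.1 kcal/mol for at least four in five counted steps. For this step the median correction gives 77.0 kcal/mol, the computed barrier 77.7 kcal/mol: a gap of 0.7 kcal/mol, inside the margin.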